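The reaction `C[B:6](C)[CH2:9]/[CH:2]=[CH:1]\c1ccc([N+](=O)[O-])cc1>>C[B:6](C)[C@H:1](c1ccc([N+](=O)[O-])cc1)[CH:2]=[CH2:9]` starts from a boron atom, B6, that carries two methyl groups and the methylene carbon C9. C9 is joined to C2, C2 is joined by a double bond to C1, and C1 bears a hydrogen and a benzene ring with a nitro group para to the chain. The double bond is drawn cis, with C9 and the ring on the same side. The ring has six carbons, and the nitrogen of its nitro group bears a formal plus charge, balanced by a formal minus charge on one oxygen. B6 has three bonds to carbon and no formal charge, on both sides of the arrow. The two methyl groups and the nitro group appear unchanged in the product.

A comparison of the two sides gives the step. In the product B6 stands on C1, which now carries B6, the ring and a hydrogen, and which has become a stereocentre. C2 and C9 are joined by a double bond, and C9 is a methylene end. So boron has passed from one end of the three-carbon unit to the other. No hydrogen moves: C9 keeps two, and C2 and C1 keep one each. The two sides hold the same atoms, so the step is an isomerisation of one molecule. Four bonds change: B6-C1 forms, B6-C9 breaks, C9-C2 rises to a double bond, and C2-C1 drops to a single bond.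

Each number in a solvent rests on single points at the gas-phase geometries, in electronic energy at B3LYP-D3(BJ)/def2-SVP, and is set against the gas phase; the barrier is counted from the minimum at the reactant end of the path; up to 0.5 kcal/mol counts as about the same. In the calculation, the shift of B6 from C9 to C1 has a barrier of 15.8 kcal/mol in the gas phase. The conductor-like model lowers the barrier by 0.9 kcal/mol in acetonitrile and lowers it by 0.5 kcal/mol in toluene: the second counts as about the same as in the gas phase. SMD lowers the barrier by 1.0 kcal/mol in acetonitrile and lowers it by 0.4 kcal/mol in toluene: the second counts as about the same as in the gas phase. Which of the two continuum models is used, the conductor-like one or SMD, moves the barrier by no more than 0.5 kcal/mol for either solvent. The charges are IAO charges. The labelled atoms are the boron atom B6 and the three carbons C9, C2 and C1 of the chain, where B6-C1 forms, B6-C9 breaks, C9-C2 rises to a double bond and C2-C1 drops to a single bond. Signs aside, the labelled atoms bear 0.26 e less charge at the transition state than at the reactant end of the path. Take 100 steps computed alike whose labelled atoms bear over 0.10 e less charge, signs aside, at the transition state: acetonitrile in the conductor-like model lowers the barrier in 31 of them, leaves it about the same in 35 and raises it in 34; this step is among the 31 with the lower barrier; in SMD acetonitrile lowers this step's barrier.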